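The reactant side as drawn is a hydrazide whose carbonyl carbon hangs on the saturated carbon of a three-membered ring holding a carbon-nitrogen double bond; the product side is an open chain that ends in a ketene. The whole change is `N[NH:2][C:3](=[O:7])[CH:4]1N=[CH:8]1>>N[NH:2]/[CH:8]=N/[CH:4]=[C:3]=[O:7]`. As drawn, C8-N2 forms, while C8-C4 and N2-C3 break.

Reactant end of the path, transition state, product end: in that order, the Wiberg orders (IAO basis, at B3LYP-D3(BJ)/def2-SVP) of the bonds that change: C8-N2 0.01, 0.94, 1.18; C8-C4 0.98, 0.66, 0.02; N2-C3 1.16, 0.25, 0.02; C3-C4 0.96, 1.19, 1.65; C3-O7 1.73, 2.06, 2.04. N2-C3 is the amide bond between the hydrazide nitrogen and the carbonyl carbon, and C8-C4 is the carbon-carbon bond of the ring; in the calculation, at the transition state N2-C3, which breaks, has gone through 80% of its change in bond order, the most among the bonds that form or break, and C8-C4, which breaks, through 34%, the least. The synchronicity at the transition state is 0.76: it is counted only over the bonds that form or break (C8-N2, C8-C4 and N2-C3), not over those that only change their order, and 1 would mean that all of them have gone through the same share of their change in bond order. The transition state has a single imaginary frequency of 229i cm-1; of the stretching of the three forming and breaking bonds in that mode N2-C3 makes up the largest share, 84%.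

In e, and once more in the order reactant end of the path, transition state, product end, the labelled atoms bear these IAO charges, at B3LYP-D3(BJ)/def2-SVP: C8 0.03, 0.16, 0.12; C4 -0.09, -0.09, -0.23; C3 0.41, 0.40, 0.38; N2 -0.26, -0.24, -0.23; O7 -0.46, -0.27, -0.27. O7 is the carbonyl oxygen of the hydrazide and ends as the oxygen of the ketene; among the labelled atoms O7 has become more positive by 0.19 e on the way to the transition state, more than any other. O7 is bonded to C3 and sits next to N2-C3; C8-C4 lies on the other side of the carbonyl carbon, in the ring. For the passage from the ring-bearing hydrazide to the open ketene chain the calculation gives a barrier of 51.6 kcal/mol in electronic energy above the minimum at the reactant end of the path at ωB97M-V/def2-TZVP//B3LYP-D3(BJ)/def2-SVP in the gas phase.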